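In the step `C[C@@H:3]1[CH:2]=[C:5](Br)[CH2:6][C:8]1=[O:4]>>C/[CH:3]=[CH:2]\[C:5](Br)=[CH2:6].[C-:8]#[O+:4]`, which bonds are gone, which are new, and what does each molecule on the two sides carry at its reacting atoms? C3 carries a methyl group and one hydrogen, C5 a bromine and C6 two hydrogens, while C8 is the carbonyl carbon, with O4 as its oxygen. As drawn, from left to right, this step is a cheletropic loss of carbon monoxide from a cyclic ketone to a diene. The reactant is a five-membered ring of C3, C2, C5, C6 and C8, with a double bond between C2 and C5. The product side holds two molecules: an open-chain diene built on C3, C2, C5 and C6, and carbon monoxide, drawn with a triple bond between C8 and O4, a formal minus charge on C8 and a formal plus charge on O4. C3-C8 breaks and C6-C8 breaks. C3-C2 rises to a double bond, C5-C6 rises to a double bond, and C2-C5 drops to a single bond. Across C3-C2 the methyl group and C5 stand cis as drawn. The stereocentre drawn at C3 is gone on the product side. Electronic energies in the gas phase are used throughout; only the level of the energy changes: the geometries are those of B3LYP-D3(BJ)/def2-SVP; by reaction energy is meant the difference between the separate, relaxed molecules of the two sides. This step's reaction energy reads 30.4 kcal/mol at B3LYP-D3(BJ)/def2-SVP and 23.9 kcal/mol at B3LYP-D3(BJ)/def2-TZVP, a shift of -6.5 kcal/mol. In this class, with 454 steps counted, the same change of level shifts the reaction energy by -6.3 kcal/mol in the median, by -6.9 kcal/mol to -5.6 kcal/mol in eight of ten; this step, one of those counted, lies inside that span. With a further step of this class in hand, its reaction energy at B3LYP-D3(BJ)/def2-SVP less 6.3 kcal/mol stands for the one at B3LYP-D3(BJ)/def2-TZVP; the margin is 0.7 kcal/mol, as far as that span reaches from the median; such a margin covers the move from one level to the other and says nothing of the error left at the second. For this step the rule yields 30.4 kcal/mol less 6.3 kcal/mol, that is 24.1 kcal/mol; at B3LYP-D3(BJ)/def2-TZVP the calculation gives 23.9 kcal/mol, 0.2 kcal/mol away, inside the margin.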